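Bonds to make and break in `CC(C)O/[CH:4]=[CH:5]/[C:3](C)=[N+:1]=[N-:2]>>CC(C)O[C@H:4]1[CH:5]=[C:3](C)[N:1]=[N:2]1`: C4-N2 has to be made, and no bond has to be broken outright. The step drawn here, read from left to right, is a 1,5-electrocyclisation of a vinyldiazo compound to a 3H-pyrazole. The reactant is an open chain. C4 carries an isopropoxy group and a hydrogen, C5 carries a hydrogen, and C3 carries a methyl group and the diazo unit, with N1 bound to C3 and N2 at the end of the chain. The drawing puts a plus charge on N1 and a minus charge on N2. C4 and C5 share a double bond, C5 and C3 a single bond, and C3 and N1 a double bond. In the product, C4-N2 closes a five-membered ring of C4, C5, C3, N1 and N2, and the formal charges are gone. C4-C5 drops to a single bond, C5-C3 rises to a double bond, and C3-N1 drops to a single bond. C4 now bears N2 as well as its hydrogen and the isopropoxy group, and it is a stereocentre as drawn. Geometries from B3LYP-D3(BJ)/def2-SVP; on them electronic energies in the gas phase, barriers from the reactant at its lowest located minimum. -0.5 kcal/mol: by so much this step's barrier moves from B3LYP-D3(BJ)/def2-SVP, 23.0 kcal/mol, to B3LYP-D3(BJ)/def2-TZVP, 22.5 kcal/mol. In its class the 99 steps computed alike have a median move of +0.1 kcal/mol; eight of ten are found in the span from -0.5 kcal/mol to +0.4 kcal/mol: this step lies at the lower edge of that span. The class's median move, +0.1 kcal/mol, is slight, and the allowance is what counts; on a next step computed alike the B3LYP-D3(BJ)/def2-SVP barrier and the class's median together estimate the barrier that B3LYP-D3(BJ)/def2-TZVP would give, allowance 0.6 kcal/mol: eight of ten or more of the counted steps lay inside. Left as it stands, this step's 23.0 kcal/mol at B3LYP-D3(BJ)/def2-SVP lies 0.5 kcal/mol from its barrier at B3LYP-D3(BJ)/def2-TZVP; the sum with the median is 23.1 kcal/mol, 0.6 kcal/mol the distance left: within the allowance; here the barrier at B3LYP-D3(BJ)/def2-SVP taken as it is lies nearer than the sum. This step does not belong to the 99 steps counted.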